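The question is which way round the azide `COC(=O)N=[N+]=[N-]` adds across the alkene `C=CC1CC1`, and how high the barrier is for each orientation.

Start with the structures as drawn. In `COC(=O)[N:5]=[N+:6]=[N-:4]` the ester group sits on N5, N6 stands in the middle of the three nitrogens, and N4 is the terminal nitrogen with nothing further attached. In `C1CC1[CH:3]=[CH2:7]` the cyclopropyl group sits on C3, and C7 is the bare methylene end of the double bond. The substituted termini are N5 and C3; the unsubstituted ones are N4 and C7.

Two orientations are open. In one, `COC(=O)[N:5]=[N+:6]=[N-:4].C1CC1[CH:3]=[CH2:7]>>COC(=O)[N:5]1[N:6]=[N:4][CH2:7][C@H:3]1C1CC1`, N5-C3 and N4-C7 form, and the product `COC(=O)N1N=NC[C@H]1C1CC1` has the cyclopropyl-bearing carbon bonded to the ester-bearing nitrogen: this is the substituted carbon at substituted nitrogen path. In the other, `COC(=O)[N:5]=[N+:6]=[N-:4].C1CC1[CH:3]=[CH2:7]>>COC(=O)[N:5]1[N:6]=[N:4][C@H:3](C2CC2)[CH2:7]1`, N5-C7 and N4-C3 form, and the product `COC(=O)[N:5]1[CH2:7][C@@H:3](C2CC2)[N:4]=[N:6]1` has the cyclopropyl-bearing carbon bonded to the terminal nitrogen: this is the substituted carbon at terminal nitrogen path. Each product is a five-membered ring of three nitrogens and two carbons. On both paths C3-C7 drops to a single bond, and N5-N6 drops to a single bond.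

From the structures the forecaster reasoned that the ester group on N5 would pull electron density out of the azide. It reasoned that N4 would be the electrophilic end of the azide and, mistakenly, that N5 would be the less nucleophilic end; in an azide the substituted nitrogen is the more nucleophilic one. It thought that the cyclopropyl group on C3 would act as a donor through its bent bonds. Such a donor should push the largest share of the filled frontier orbital of the alkene onto C7. The forecaster inferred that C7 should pair with N4, which would leave C3 to bond to N5. The forecaster argued that the reverse pairing would be mismatched at both termini. The forecaster expected that the substituted carbon at substituted nitrogen path would have the lower barrier. It guessed a figure for the gap as well.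

Here the level is ωB97M-V/def2-TZVP//B3LYP-D3(BJ)/def2-SVP in the gas phase, energies are told in electronic energy and a barrier is measured from the separated molecules, save where something else is named. The blind forecast that the substituted carbon at substituted nitrogen path would have the lower barrier holds: the barrier in electronic energy above the separated molecules at ωB97M-V/def2-TZVP//B3LYP-D3(BJ)/def2-SVP in the gas phase on the substituted carbon at substituted nitrogen path, 19.4 kcal/mol, is lower than that on the substituted carbon at terminal nitrogen path, 21.7 kcal/mol. On the size of the gap, the blind forecast of 2.5 kcal/mol for the gap by which the substituted carbon at substituted nitrogen path would lie below the other, both barriers taken in electronic energy above the separated molecules at ωB97M-V/def2-TZVP//B3LYP-D3(BJ)/def2-SVP in the gas phase, came out 0.2 kcal/mol too large, which counts as a hit.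

Now to the bonds being made. At each transition state the reacting atoms form a ring of five atoms. By bond order is meant the Wiberg bond order in the IAO basis, at B3LYP-D3(BJ)/def2-SVP. Along the path that joins C3 to N5, N5-C3 has made 28% of its change in bond order at the transition state of the substituted carbon at substituted nitrogen path, and N4-C7 has made 42% of its change in bond order. The other path joins C7 to N5, and here N5-C7 has made 33% of its change in bond order at the transition state of the substituted carbon at terminal nitrogen path, while N4-C3 has made 36% of its change in bond order.

With both saddle points described, the two paths can be set side by side. The substituted carbon at substituted nitrogen path is favoured over the substituted carbon at terminal nitrogen path, of the paths computed, and the barrier in electronic energy above the separated molecules at ωB97M-V/def2-TZVP//B3LYP-D3(BJ)/def2-SVP in the gas phase of the substituted carbon at substituted nitrogen path lies 2.3 kcal/mol below that of the substituted carbon at terminal nitrogen path.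

What sets the two transition states apart? Begin with their position along the path. The transition state is early in both paths. The mean share of their change in bond order that the two forming bonds have made at the transition state of the substituted carbon at terminal nitrogen path, 34%, and that at the transition state of the substituted carbon at substituted nitrogen path, 35%, are about the same. The next question is how evenly each pair of forming bonds has moved. The synchronicity at the transition state of the substituted carbon at substituted nitrogen path, 0.80, is smaller than that at the transition state of the substituted carbon at terminal nitrogen path, 0.97.

The two ring products come next. The reaction energy in electronic energy between the separate, relaxed molecules of the two sides at ωB97M-V/def2-TZVP//B3LYP-D3(BJ)/def2-SVP in the gas phase on the substituted carbon at terminal nitrogen path, -31.4 kcal/mol, and that on the substituted carbon at substituted nitrogen path, -31.8 kcal/mol, are about the same.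

A last pair of barriers comes from the method that supplied the geometries. The barrier in electronic energy above the separated molecules at B3LYP-D3(BJ)/def2-SVP in the gas phase on the substituted carbon at terminal nitrogen path, 14.5 kcal/mol, is higher than that on the substituted carbon at substituted nitrogen path, 11.7 kcal/mol.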